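The reactant end of the path holds two molecules, each with its bonds just as drawn, and the discussion starts from them: the azide `[N-]=[N+]=Nc1cccc([N+](=O)[O-])c1` and the alkyne `CC#CC(F)F`. The reaction as drawn, with its reacting atoms labelled, is `O=[N+]([O-])c1cccc([N:9]=[N+:2]=[N-:4])c1.C[C:3]#[C:7]C(F)F>>C[c:3]1[n:4][n:2][n:9](-c2cccc([N+](=O)[O-])c2)[c:7]1C(F)F`. In the azide, the chain of N9, N2 and N4 stands on a benzene ring through N9, and the same ring bears a nitro group meta to it. In the alkyne, C3 bears a methyl group and C7 a difluoromethyl group, and the two carbons are joined by the triple bond C7-C3.

As drawn, from left to right, this step is a 1,3-dipolar cycloaddition of an azide to an alkyne.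

Two bonds form, N9-C7 and N4-C3, and each joins one end of the azide chain to one alkyne carbon. The product contains a five-membered ring with three nitrogen atoms in a row. In that ring the methyl group stands on C3, the difluoromethyl group stands on C7, and the benzene ring stays on N9, so the drawing places C7 next to N9 and C3 next to N4. C7-C3 and N2-N4 each join the same two atoms on both sides of the drawing. The drawing settles all of this connectivity, and it leaves open every energy and every distance along the way.

From here on, the level is B3LYP-D3(BJ)/def2-SVP in the gas phase, the energies are given in electronic energy and a barrier is counted from the complex of the two partners, unless something else is named. Throughout, bond orders are Wiberg bond orders in the IAO basis.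

The atoms to watch on the climb are the pairs that the new bonds will join, N9 with C7 and N4 with C3. At 24% of the stretch of the path in which the bonds change, the electronic energy at B3LYP-D3(BJ)/def2-SVP in the gas phase is 20.1 kcal/mol above the complex of the two partners, with N9-C7 at 2.28 Å (bond order 0.20), N4-C3 at 2.19 Å (0.25). Where does the transition state lie? The transition state is reached at 30% of the stretch of the path in which the bonds change. And how high does that saddle point stand? The calculation finds a 20.5 kcal/mol barrier at B3LYP-D3(BJ)/def2-SVP in the gas phase, in electronic energy, above the complex of the two partners. Beside it stands a 24.3 kcal/mol barrier at ωB97M-V/def2-TZVP//B3LYP-D3(BJ)/def2-SVP in the gas phase, in electronic energy, above the complex of the two partners. How far have the two forming bonds come at that saddle point? The two forming bonds have made 22% of their change in bond order at the transition state, on average: by that measure (under 40% early, over 60% late) it is early; where it lies on the way, in per cent of the stretch, is another measure. Along the path the bonds change in one stage.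

Then the same four atoms, N9, C7, N4 and C3, are the ones to read. At 97% of the stretch of the path in which the bonds change, the electronic energy at B3LYP-D3(BJ)/def2-SVP in the gas phase is 38.9 kcal/mol below the complex of the two partners, with N9-C7 at 1.48 Å (bond order 1.12), N4-C3 at 1.38 Å (1.26). From the point at 97% of that stretch the energy has 22.5 kcal/mol yet to fall to the minimum at the product end of the path. The step as a whole has a -61.4 kcal/mol reaction energy at B3LYP-D3(BJ)/def2-SVP in the gas phase, in electronic energy, between the minima at the two ends of the path.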